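The drawing is my starting point: `C[C:1]1=[N+:3]([O-:4])CCC1.CS[C:7]#[C:5]C>>CS[C:7]1=[C:5](C)[O:4][N:3]2CCC[C@:1]21C`. C1 carries a methyl group and belongs to a five-membered ring, with N3 as its neighbour in that ring. N3 bears O4, and the formal charges sit on those two atoms: plus on N3, minus on O4. In the other molecule, a triple bond joins C7 and C5. C7 bears a methylthio group and C5 bears a methyl group.

Now the bonds. Two bonds form: C1-C7 and O4-C5. C1-N3 drops to a single bond. The triple bond C7-C5 is drawn as a double bond in the product. The product carries no formal charges. C7 keeps its methylthio group there, and C5 keeps its methyl group.

The step drawn here, read from left to right, is a 1,3-dipolar cycloaddition of a nitrone to an alkyne.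

I take the saddle point and the minima on both sides as optimised at B3LYP-D3(BJ)/def2-SVP. At the saddle point the reacting atoms form a ring of five atoms: C1, N3, O4, C5 and C7. Every other level is a single point on those geometries.

Three questions are open. How high is the barrier? How far does that number differ from level to level? What does each level give for the reaction energy? I take them in that order.

Unless the sentence names something else, read every energy as electronic energy at B3LYP-D3(BJ)/def2-SVP in the gas phase and every barrier as measured from the separated molecules. My starting number is a barrier that comes to 5.9 kcal/mol above the separated molecules, in electronic energy at B3LYP-D3(BJ)/def2-SVP in the gas phase. I switch to another basis set and note a barrier that comes to 6.2 kcal/mol above the separated molecules, in electronic energy at B3LYP-D3(BJ)/6-31G(d)//B3LYP-D3(BJ)/def2-SVP in the gas phase. With the original basis set back in place and a second functional, I get a barrier that comes to 5.0 kcal/mol above the separated molecules, in electronic energy at PBE0-D3(BJ)/def2-SVP//B3LYP-D3(BJ)/def2-SVP in the gas phase. A third functional on that basis set brings a barrier that comes to 9.2 kcal/mol above the separated molecules, in electronic energy at ωB97X-D/def2-SVP//B3LYP-D3(BJ)/def2-SVP in the gas phase.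

Now the reaction energies, with the levels in the same order. I begin with a reaction energy of -48.7 kcal/mol between the separate, relaxed molecules of the two sides, in electronic energy at B3LYP-D3(BJ)/def2-SVP in the gas phase. The other basis set brings a reaction energy of -50.3 kcal/mol between the separate, relaxed molecules of the two sides, in electronic energy at B3LYP-D3(BJ)/6-31G(d)//B3LYP-D3(BJ)/def2-SVP in the gas phase. The second functional gives a reaction energy of -54.9 kcal/mol between the separate, relaxed molecules of the two sides, in electronic energy at PBE0-D3(BJ)/def2-SVP//B3LYP-D3(BJ)/def2-SVP in the gas phase. The third gives a reaction energy of -53.3 kcal/mol between the separate, relaxed molecules of the two sides, in electronic energy at ωB97X-D/def2-SVP//B3LYP-D3(BJ)/def2-SVP in the gas phase.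

Back to the barrier, on the same geometries. I start with the other basis set. From B3LYP-D3(BJ)/def2-SVP to B3LYP-D3(BJ)/6-31G(d)//B3LYP-D3(BJ)/def2-SVP the barrier, counted from the separated molecules, moves by 0.3 kcal/mol: the two values count as about the same; both barriers are in electronic energy in the gas phase. I move on to the second functional: from B3LYP-D3(BJ)/def2-SVP to PBE0-D3(BJ)/def2-SVP//B3LYP-D3(BJ)/def2-SVP the barrier, counted from the separated molecules, moves by 0.9 kcal/mol: the two values count as about the same; both barriers are in electronic energy in the gas phase. That leaves the third functional: from B3LYP-D3(BJ)/def2-SVP to ωB97X-D/def2-SVP//B3LYP-D3(BJ)/def2-SVP the barrier, counted from the separated molecules, rises by 3.3 kcal/mol; both barriers are in electronic energy in the gas phase.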